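Begin with me at the reactant end of the path, with the anion on the left of this step: `COc1ccc([C:5](=O)[O:4][N-:8][C:7](=O)[CH3:2])cc1>>COc1ccc([C:5](=O)[O-:4])cc1.O=[C:7]=[N:8][CH3:2]`. The step drawn here, read from left to right, is a Lossen rearrangement of an O-acyl hydroxamate anion to an isocyanate and a carboxylate ion.

Let us read that anion atom by atom. You see a benzene ring with a methoxy group on it, and on the same ring a carbonyl carbon, C5. C5 holds one doubly bonded oxygen and one singly bonded oxygen, O4. O4 is joined to N8, and N8 bears the negative charge. N8 is joined in turn to C7, a second carbonyl carbon, and C7 carries the methyl carbon C2. So you can read a chain along the anion: C5, O4, N8, C7, C2.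

Now go to the right-hand side, where you find two molecules. One is the carboxylate, which keeps the ring, C5 and O4, and there the negative charge stands on O4. The other is the isocyanate, in which the methyl carbon C2 stands on N8 and C7 is joined to N8 by a double bond. Compare the two sides and you can name the bonds that must change. C2-C7 breaks. N8-O4 breaks. C2-N8 forms, between two atoms that are separated by C7 on the left. C7-N8 rises to a double bond.

Two conventions come in here. Unless something else is named, an energy here is an electronic energy at B3LYP-D3(BJ)/ma-def2-SVP (with p functions on hydrogen) in a conductor-like polarizable continuum model of water, and a barrier is counted from the minimum at the reactant end of the path; the geometries were optimised in that medium too. Bond orders are Wiberg bond orders in the IAO basis.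

Watch C2-N8, C2-C7 and N8-O4 as we go. 2% into the stretch of the path in which the bonds change, the electronic energy at B3LYP-D3(BJ)/ma-def2-SVP (with p functions on hydrogen) in a conductor-like polarizable continuum model of water stands at 11.3 kcal/mol above the minimum at the reactant end of the path; C2-N8 is 2.35 Å long (bond order 0.03), C2-C7 is 1.55 Å long (0.94), N8-O4 is 1.64 Å long (0.79).

Where does the transition state lie? The transition state lies at 45% of the stretch of the path in which the bonds change. And how high is it? The calculation gives a barrier of 28.7 kcal/mol in electronic energy above the minimum at the reactant end of the path at B3LYP-D3(BJ)/ma-def2-SVP (with p functions on hydrogen) in a conductor-like polarizable continuum model of water. Beside it stands a barrier of 29.7 kcal/mol in electronic energy above the minimum at the reactant end of the path at ωB97M-V/def2-TZVP//B3LYP-D3(BJ)/ma-def2-SVP (with p functions on hydrogen) in a conductor-like polarizable continuum model of water.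

How far have the three bonds got at that point? The three forming and breaking bonds have made 50% of their change in bond order at the transition state, on average: by that measure (under 40% early, over 60% late) it is central; where it lies on the way, in per cent of the stretch, is another measure.

Do they change together, or one after the other? Along the path N8-O4 changes before C2-N8, and along the path N8-O4 changes before C2-C7. The path runs in one stage.

Now turn to C2-N8 and C2-C7 once more, and to N8-O4. 76% into the stretch of the path in which the bonds change, the electronic energy at B3LYP-D3(BJ)/ma-def2-SVP (with p functions on hydrogen) in a conductor-like polarizable continuum model of water stands at 6.5 kcal/mol above the minimum at the reactant end of the path; C2-N8 is 1.70 Å long (bond order 0.75), C2-C7 is 1.96 Å long (0.17), N8-O4 is 2.51 Å long (0.01).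

Mind you, at 76% of that stretch the path is not yet at its end: the energy there lies 41.0 kcal/mol above the minimum at the product end of the path. For the whole step the calculation finds a -34.5 kcal/mol reaction energy in electronic energy between the minima at the two ends of the path at B3LYP-D3(BJ)/ma-def2-SVP (with p functions on hydrogen) in a conductor-like polarizable continuum model of water.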